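`N#CC[C@@H:8]1[CH:1]=[CH:2][S:7]1>>N#CC/[CH:8]=[CH:1]/[CH:2]=[S:7]`

`Fc1ccc([C@H:8]2[CH:1]=[CH:2][S:7]2)cc1>>Fc1ccc(/[CH:8]=[CH:1]/[CH:2]=[S:7])cc1`

Each of the two reactions drawn here, read from left to right, is a four-electron ring opening of a 2H-thiete.

Both reactants share one core, and its atoms carry the same labels in the cyanomethyl member and in the 4-fluorophenyl member. That core is a four-membered ring of one sulfur and three carbons, with one carbon-carbon double bond in it. Going round the ring, S7 is singly bonded to C2, C2 is doubly bonded to C1, C1 is singly bonded to C8, and C8 is singly bonded to S7. C8 is the saturated carbon of the ring: it bears one hydrogen and one substituent, and it is drawn as a stereocentre. In both reactions S7-C8 breaks and the ring opens; no bond forms between atoms that were unbonded in the reactant. S7-C2 rises to a double bond, C1-C8 rises to a double bond, and C2-C1 drops to a single bond. The one group that is changed sits directly on C8, an atom that loses a bond. In the cyanomethyl member it is a methylene carbon bearing a cyano group; in the 4-fluorophenyl member it is a benzene ring with fluorine para to C8. Each product is an open-chain thioaldehyde, with S7 at one end and the group on C8 at the other, and its C1-C8 double bond is drawn trans.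

At 1.0 kcal/mol or less a gap counts as too close to call; every barrier below is computed at B3LYP-D3(BJ)/def2-SVP in the gas phase; one set of geometries, from B3LYP-D3(BJ)/def2-SVP, serves both kinds of energy, and the harmonic frequencies come from there too; either member's barrier starts from the reactant at its lowest located minimum; zero-point-corrected means that the zero-point energy of the harmonic vibrations is added to the electronic energy.

In electronic energy one finds a barrier of 23.2 kcal/mol for the cyanomethyl member and of 14.0 kcal/mol for the 4-fluorophenyl member: the two lie 9.2 kcal/mol apart, and the 4-fluorophenyl member has the lower barrier.

In the zero-point-corrected energy, the cyanomethyl member has a barrier of 21.8 kcal/mol and the 4-fluorophenyl member one of 13.2 kcal/mol; the 4-fluorophenyl member's is the lower by 8.6 kcal/mol.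

Going from electronic energy to the zero-point-corrected energy, the barrier of the cyanomethyl member moves by -1.4 kcal/mol, that of the 4-fluorophenyl member by -0.8 kcal/mol; the 4-fluorophenyl member's barrier less the cyanomethyl member's makes a gap of -9.2 kcal/mol before the change and of -8.6 kcal/mol after, a move of 0.6 kcal/mol.

With 54 pairs of 45 reactions of this class counted, a barrier's move has a median size of 0.9 kcal/mol, a gap's move one of 0.1 kcal/mol, and eight of ten gaps move by no more than 0.4 kcal/mol; where the gap is called in electronic energy, in 37 pairs, the order holds in the zero-point-corrected energy in 37, turns in none and is too close to call in none; this pair is among those counted.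

When a further pair of the class is taken up, carry the gap over from electronic energy to the zero-point-corrected energy unchanged and allow 0.4 kcal/mol, which covers eight cases of ten; a barrier by itself moves by 0.9 kcal/mol in the median, at least twice as far as a gap (0.1 kcal/mol); these numbers leave aside how near the harmonic treatment comes to the truth.

This pair's own move of the gap, 0.6 kcal/mol, lies beyond the 0.4 kcal/mol of eight in ten; the pair's order holds: the 4-fluorophenyl member has the lower barrier in electronic energy and in the zero-point-corrected energy.

How often such an estimate holds was counted on some computed cases of the class; for further cases it may hold less often.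

Outside that comparison, on the same geometries, the more reliable ωB97M-V/def2-TZVP gives electronic barriers of 29.0 kcal/mol for the cyanomethyl member and 21.6 kcal/mol for the 4-fluorophenyl member.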